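`C[c:1]1[n:4][n:3][n:6](-c2ccccc2Cl)[n:8]1`

A methyl group on C1 and an ortho-chlorophenyl group on N6 are the two substituents in the reaction as drawn: `C[c:1]1[n:4][n:3][n:6](-c2ccccc2Cl)[n:8]1>>C[C:1]#[N+:8][N-:6]c1ccccc1Cl.[N:4]#[N:3]`. As drawn, from left to right, this step is a loss of dinitrogen from a 2,5-disubstituted tetrazole to a nitrile imine.

The reactant, `C[c:1]1[n:4][n:3][n:6](-c2ccccc2Cl)[n:8]1`, is built on a five-membered ring of one carbon and four nitrogens. Reading round the ring, the atoms run C1, N4, N3, N6, N8, and N8 closes back onto C1. C1 carries the methyl group and has two nitrogens as ring neighbours, N4 and N8. N6 carries the aryl group through a carbon-nitrogen bond and has N3 and N8 as its ring neighbours. N3, N4 and N8 carry no substituent. On the benzene ring, the chlorine stands on the carbon next to the one joined to N6. The reactant is neutral as drawn, with no formal charges anywhere.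

Two ring bonds break, C1-N4 and N6-N3. These are the two bonds that hold the N3 and N4 pair in the ring, and that pair departs as dinitrogen, `[N:4]#[N:3]`, with N3-N4 drawn as a triple bond. What stays behind is an open chain, `C[C:1]#[N+:8][N-:6]c1ccccc1Cl`, in which the ring is gone. C1-N8 is drawn there as a triple bond, C1 bears the methyl group and N8 as its two partners, N8 bears a formal positive charge, and N6 bears a formal negative charge. The methyl group and the chlorophenyl group appear unchanged on both sides of the arrow.

On geometries from B3LYP-D3(BJ)/def2-SVP throughout: electronic energies in the gas phase, with barriers from the reactant at its lowest located minimum. From M06-2X/def2-TZVP to ωB97M-V/def2-TZVP this step's barrier goes from 42.7 kcal/mol to 44.7 kcal/mol: by +2.0 kcal/mol. Eight of ten of the 125 steps of its class computed alike show a move between +0.7 kcal/mol and +1.9 kcal/mol, with a median of +1.2 kcal/mol: this step lies over the upper end of that span. Add the class's median to a barrier at M06-2X/def2-TZVP: in eight of ten or more of these steps the sum lay within 0.7 kcal/mol of the barrier at ωB97M-V/def2-TZVP; on a next step of the class allow for as much. On this step itself 42.7 kcal/mol with the median added gives 43.9 kcal/mol, 0.8 kcal/mol from the 44.7 kcal/mol at ωB97M-V/def2-TZVP: outside that allowance.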